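Read the groups at the reacting atoms straight off the drawing: `C/[N:4]=[N+:8](\C)[N-:6]C(=O)C(F)(F)F.CC[C:7]#[CH:5]>>CC[C:7]1=[CH:5][N:6](C(=O)C(F)(F)F)[N:8](C)[N:4]1C`.

As drawn, from left to right, this step is a 1,3-dipolar cycloaddition of an azimine to an alkyne.

In `C/[N:4]=[N+:8](\C)[N-:6]C(=O)C(F)(F)F` three nitrogens stand in a chain. N4, at one end, carries a methyl group and is drawn with a double bond to N8. N8, in the middle, carries a second methyl group and the formal positive charge. N6, at the other end, carries the formal negative charge and a trifluoroacetyl group, joined through the carbonyl carbon, and the trifluoromethyl group stands on that same carbonyl carbon. The partner `CC[C:7]#[CH:5]` is a terminal alkyne: C5 carries one hydrogen, and C7 carries an ethyl group, with its methylene end on C7. Two bonds form. In N4-C7, the methyl-bearing nitrogen bonds to the ethyl-bearing carbon. In N6-C5, the acylated nitrogen bonds to the carbon that carries the hydrogen. N4-N8 drops to a single bond. C7-C5, triple in the alkyne, drops to a double bond. The product `CC[C:7]1=[CH:5][N:6](C(=O)C(F)(F)F)[N:8](C)[N:4]1C` is a five-membered ring of three nitrogens and two carbons. N4, N6 and N8 each have three single bonds in it, so the drawing of the product carries no formal charges.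

No structure was relaxed in a solvent model: each such model acts on the gas-phase geometries as they are; barriers are heights above the separated molecules; every barrier here is an electronic energy at B3LYP-D3(BJ)/def2-SVP.

For this step a barrier of 12.6 kcal/mol in a conductor-like polarizable continuum model of acetonitrile stands beside one of 11.7 kcal/mol in the SMD (solvation model based on density) continuum model of acetonitrile; the shift with the change of model is -0.9 kcal/mol.

Looking at all 418 counted steps of this class, this change of model moves the barrier by -1.0 kcal/mol in the median; -1.5 kcal/mol to -0.5 kcal/mol covers eight of ten steps; this step, itself counted, lies within that span.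

For a further step that belongs to this class, to get the barrier in the SMD model of acetonitrile, take 1.0 kcal/mol off the one in the conductor-like model of acetonitrile, plus or minus 0.5 kcal/mol, the farthest that the span runs from its median; the margin takes up the spread of the shift: how near a continuum model comes to a real solvent is another matter.

Carried out on this step, the rule gives 12.6 kcal/mol less 1.0 kcal/mol, that is 11.6 kcal/mol, and the calculation in the SMD model of acetonitrile has 11.7 kcal/mol; the gap, 0.1 kcal/mol, lies inside the margin; with nothing taken off the gap would be 0.9 kcal/mol.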